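In `C[C@:2]1([CH:8]=O)[CH:4]=[CH:1][CH:6]=[C:5]1C=O>>C[C:2]1=[C:5](C=O)[CH:6]=[CH:1][C@@H:4]1[CH:8]=O`, the saturated ring carbon C2 carries a methyl group and a formyl group whose carbon is C8. The ring has five carbons: C2, C4, C1, C6 and C5. C4 and C5 are the ring neighbours of C2; C4 bears a hydrogen and C5 bears the second formyl group. On the right-hand side, C8 stands on C4 beside that hydrogen, and the methyl group stays on C2. C8-C4 forms and C8-C2 breaks. C2-C5 rises to a double bond, as does C1-C6, while C4-C1 drops to a single bond, as does C6-C5.

As drawn, from left to right, this step is a [1,5]-sigmatropic shift of an acyl group around a cyclopentadiene ring.

The forecaster reasoned that the formyl carbon could bond to both ring termini at once at the saddle point. It reasoned that the empty antibonding orbital of the carbon-oxygen bond would stabilise the developing cyclopentadienyl character of the ring. It expected this shift to be much easier than a hydrogen or alkyl shift on the same ring. The forecaster judged that the methyl group would help the product from its place on a tetrasubstituted alkene carbon. It thought that the migrated formyl group would be better placed on a tertiary carbon than on a quaternary one. It assumed that the formyl group on C5 would stay conjugated with the diene, and it expected a slight conjugative loss from the move to an internal diene position. The forecaster concluded that the step should run downhill.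

For the energies, unless something else is named, an energy here is an electronic energy at ωB97M-V/def2-TZVP on geometries from B3LYP-D3(BJ)/def2-SVP in the gas phase, and a barrier is counted from the reactant at its lowest located minimum. The saddle point stands at a barrier of 15.0 kcal/mol in electronic energy above the reactant at its lowest located minimum at ωB97M-V/def2-TZVP//B3LYP-D3(BJ)/def2-SVP in the gas phase. The blind forecast of 22.0 kcal/mol for the barrier in electronic energy above the reactant at its lowest located minimum at ωB97M-V/def2-TZVP//B3LYP-D3(BJ)/def2-SVP in the gas phase lies 7.0 kcal/mol over the calculated value.

Zero-point energy comes in first, with a barrier of 14.0 kcal/mol in electronic energy with zero-point energy above the reactant at its lowest located minimum at ωB97M-V/def2-TZVP//B3LYP-D3(BJ)/def2-SVP in the gas phase. Enthalpy comes to a barrier of 13.8 kcal/mol in enthalpy above the reactant at its lowest located minimum at ωB97M-V/def2-TZVP//B3LYP-D3(BJ)/def2-SVP in the gas phase. The harmonic free energy comes to a barrier of 14.6 kcal/mol in free energy (harmonic, 1 atm) above the reactant at its lowest located minimum at ωB97M-V/def2-TZVP//B3LYP-D3(BJ)/def2-SVP in the gas phase. Grimme's treatment of low modes gives each vibration an entropy between that of a harmonic oscillator and that of a free rotor, closer to the rotor the softer the vibration, while zero-point energy and enthalpy stay harmonic. With that treatment, the free energy stands at a barrier of 14.4 kcal/mol in free energy (low modes after Grimme, 1 atm) above the reactant at its lowest located minimum at ωB97M-V/def2-TZVP//B3LYP-D3(BJ)/def2-SVP in the gas phase. On the standard state, the harmonic free energy shows a barrier of 14.6 kcal/mol in free energy (harmonic, 1 M) above the reactant at its lowest located minimum at ωB97M-V/def2-TZVP//B3LYP-D3(BJ)/def2-SVP in the gas phase. The low-mode free energy shows a barrier of 14.4 kcal/mol in free energy (low modes after Grimme, 1 M) above the reactant at its lowest located minimum at ωB97M-V/def2-TZVP//B3LYP-D3(BJ)/def2-SVP in the gas phase.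

The path ends with a reaction energy of 1.5 kcal/mol in electronic energy between the minima at the two ends of the path at ωB97M-V/def2-TZVP//B3LYP-D3(BJ)/def2-SVP in the gas phase. The calculation also reports a reaction energy of 1.8 kcal/mol in electronic energy between the minima at the two ends of the path at B3LYP-D3(BJ)/def2-SVP in the gas phase. The step carries a reaction energy of 1.3 kcal/mol in electronic energy between the separate, relaxed molecules of the two sides at ωB97M-V/def2-TZVP//B3LYP-D3(BJ)/def2-SVP in the gas phase. The blind forecast of -4.0 kcal/mol for the reaction energy in electronic energy between the separate, relaxed molecules of the two sides at ωB97M-V/def2-TZVP//B3LYP-D3(BJ)/def2-SVP in the gas phase lies 5.3 kcal/mol under the calculated value.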